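`C[CH:1]=[C:4]=O.CCO[CH:2]=[CH2:6]`

A methyl group sits on C1 of methylketene, next to the ketene carbon C4, and an ethoxy group sits through its oxygen on C2 of ethyl vinyl ether, whose other alkene carbon, C6, is an unsubstituted methylene end: `C[CH:1]=[C:4]=O.CCO[CH:2]=[CH2:6]>>CCO[C@@H:2]1[C:4](=O)[C@@H:1](C)[CH2:6]1`. As drawn, from left to right, this step is a [2+2] cycloaddition of a ketene with an alkene to a cyclobutanone. Two carbon-carbon bonds form: C1-C6 forms between the methyl-bearing carbon and the methylene end, and C4-C2 forms between the carbonyl carbon of the ketene and the ethoxy-bearing carbon. C1-C4 drops to a single bond and C2-C6 drops to a single bond. In the four-membered ring of the product, C4 stands between C1 and C2, and C6 is the ring methylene, bonded to both C1 and C2. C1 and C2 are stereocentres with defined configurations in the product as drawn. Every barrier is taken from the separated molecules; the geometries are those optimised in the gas phase, and a solvent model enters by single-point energies on them; every barrier here is an electronic energy at B3LYP-D3(BJ)/def2-SVP. In the gas phase this step's barrier is 23.6 kcal/mol; in a conductor-like polarizable continuum model of toluene it is 22.1 kcal/mol: a change of -1.5 kcal/mol. Across the 79 steps counted in this class, the barrier shifts by a median of -1.7 kcal/mol, in eight of ten steps by -3.1 kcal/mol to -0.9 kcal/mol; this step is one of the counted; it lies within that span. With a further step of the class in view, take 1.7 kcal/mol off its barrier in the gas phase to estimate the one in the conductor-like model of toluene; that estimate has a margin of 1.4 kcal/mol, the farthest that the span runs from its median; the margin takes up the spread of the shift: how near a continuum model comes to a real solvent is another matter; with 1.4 kcal/mol of margin on 1.7 kcal/mol, eight cases of ten share the sign of the shift, while its size runs from -3.1 kcal/mol to -0.9 kcal/mol. On the present step 23.6 kcal/mol less 1.7 kcal/mol comes out at 21.9 kcal/mol; computed in the conductor-like model of toluene, the barrier is 22.1 kcal/mol; the two lie 0.2 kcal/mol apart, inside the margin; with nothing taken off the gap would be 1.5 kcal/mol.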